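`C/[N+:4]([CH2-:9])=[CH:6]/C#N.C[CH:7]=[CH2:8]>>C[N:4]1[CH2:9][C@@H:7](C)[CH2:8][C@@H:6]1C#N`

`C/[N+:4]([CH2-:9])=[CH:6]/C#N.COC[CH:7]=[CH2:8]>>COC[C@H:7]1[CH2:9][N:4](C)[C@H:6](C#N)[CH2:8]1`

The two reactions drawn here belong to one class: read from left to right, each is a 1,3-dipolar cycloaddition of an azomethine ylide to an alkene.

The single change between the two structures is the group on C7 of the alkene: a methyl group in the methyl member, a methoxymethyl group in the methoxymethyl member. The ylide is common to both. Its nitrogen, N4, bears the formal positive charge and carries a methyl group, the methylene end C9 with the formal negative charge, and a double bond to C6. C6 holds one hydrogen and the cyano group. The alkene partner is propene in the methyl member and allyl methyl ether in the methoxymethyl member; in each, C7 is the substituted alkene carbon and C8 the terminal methylene. In both reactions two bonds form, C6-C8 and C9-C7, and no bond breaks as drawn. C8-C7 and N4-C6 each drop to a single bond. The varied group sits directly on C7, an atom that gains a bond. Each product is a neutral five-membered ring, a pyrrolidine. Going round it, the atoms run N4, C9, C7, C8, C6, so the methylene C8 stands between the carbon with the varied group and the carbon with the cyano group.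

No structure is optimised anew for either level: the geometries are those of B3LYP-D3(BJ)/def2-SVP; the barriers are given in electronic energy, in the gas phase; at 1.0 kcal/mol or less a gap counts as too close to call; a barrier means, for both members, the height above the separated molecules. The members are compared by their endo transition states, and the exo ones are left out.

The methyl member comes to a barrier of 4.8 kcal/mol at M06-2X/def2-TZVP, the methoxymethyl member to one of 2.5 kcal/mol: the methoxymethyl member has the lower barrier, by 2.3 kcal/mol.

For the methyl member the barrier at ωB97M-V/def2-TZVP is 4.7 kcal/mol, for the methoxymethyl member it is 2.0 kcal/mol, a gap of 2.7 kcal/mol with the methoxymethyl member as the lower.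

The methyl member's barrier moves by -0.1 kcal/mol from M06-2X/def2-TZVP to ωB97M-V/def2-TZVP, the methoxymethyl member's by -0.5 kcal/mol: the gap (the methoxymethyl member's barrier less the methyl member's) goes from -2.3 kcal/mol to -2.7 kcal/mol and so moves by 0.4 kcal/mol.

Over 93 counted pairs, made of 110 reactions of this class, the median size of a barrier's move is 0.2 kcal/mol, that of a gap's move 0.2 kcal/mol; 0.4 kcal/mol or less is the move of eight gaps in ten; counted over the 60 pairs whose gap is called at M06-2X/def2-TZVP: the same order at ωB97M-V/def2-TZVP in 56, the other order in none, too close to call in 4; the count takes in this pair too.

If a further pair of this class is in question, what the gap is at M06-2X/def2-TZVP serves as the estimate at ωB97M-V/def2-TZVP, and eight of ten stay within 0.4 kcal/mol of that; a barrier by itself moves by 0.2 kcal/mol in the median, no further than a gap (0.2 kcal/mol); these numbers leave aside how near either level comes to the truth.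

Worked on this pair: a move of 0.4 kcal/mol, within the allowance of 0.4 kcal/mol; the pair's order holds: the methoxymethyl member has the lower barrier at M06-2X/def2-TZVP and at ωB97M-V/def2-TZVP.

How often such an estimate holds was counted on some computed cases of the class; for further cases it may hold less often.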